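The question is how high the barrier of this step is and what its value depends on. In `CC[N+:1](=[CH2:3])[O-:8].O=C[CH:9]=[CH2:5]>>CC[N:1]1[CH2:3][C@H:9](C=O)[CH2:5][O:8]1`, N1 carries the ethyl group, O8 and the methylene carbon C3, while C9 bears the formyl group and C5 is the methylene end of the alkene. C3-C9 forms, O8-C5 forms, C3-N1 drops to a single bond and C9-C5 drops to a single bond. The product holds a ring of five atoms. The step drawn here, read from left to right, is a 1,3-dipolar cycloaddition of a nitrone to an alkene. The saddle point studied is endo, with the formyl group s-trans to the reacting C9-C5 double bond.

The forecaster reasoned that the unsubstituted nitrone carbon made for a reactive dipole. It reasoned that the aldehyde group lowered the accepting orbital of the alkene. The height of the barrier should depend on these two effects. The forecaster reasoned that two pi bonds would become two sigma bonds, one carbon-carbon and one carbon-oxygen. It reasoned that the step would give up the delocalized charge of the nitrone and the conjugation of the aldehyde group. It expected a clearly exothermic step.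

An energy needs a convention: unless something else is named, barriers are counted from the separated molecules and given in electronic energy, in the gas phase, at ωB97M-V/def2-TZVP//B3LYP-D3(BJ)/def2-SVP. The calculation finds a barrier of 7.2 kcal/mol at ωB97M-V/def2-TZVP//B3LYP-D3(BJ)/def2-SVP in the gas phase, in electronic energy, above the separated molecules. The blind forecast of 12.0 kcal/mol for the barrier in electronic energy above the separated molecules at ωB97M-V/def2-TZVP//B3LYP-D3(BJ)/def2-SVP in the gas phase came out 4.8 kcal/mol too high.

The starting point of the count comes next. The minimum at the reactant end of the path is the complex of the two partners, and it offers a second zero. Taken from there, the saddle point stands at a barrier of 12.4 kcal/mol at ωB97M-V/def2-TZVP//B3LYP-D3(BJ)/def2-SVP in the gas phase, in electronic energy, above the complex of the two partners. The gap between the two zeros can also be read at the level of the geometries.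

Counted from the complex of the two partners the barrier in electronic energy at B3LYP-D3(BJ)/def2-SVP in the gas phase is 7.3 kcal/mol higher than counted from the separated molecules. The depth of the complex is no sharp number here: in a double-zeta basis close partners borrow each other's basis functions, and that lowers both the complex and the transition state by a few kcal/mol against the separated molecules.

The level of theory is the next thing to vary, with the structures held fixed. In this comparison, one set of structures, the saddle point and the minima on both sides as optimised at B3LYP-D3(BJ)/def2-SVP, gives a barrier in electronic energy above the separated molecules in the gas phase of 2.6 kcal/mol at B3LYP-D3(BJ)/def2-SVP, 9.0 kcal/mol at B3LYP/6-31G(d), 5.7 kcal/mol at M06-2X/6-311+G(d,p), 7.3 kcal/mol at M06-2X/def2-TZVP and 7.2 kcal/mol at ωB97M-V/def2-TZVP. Level by level, with B3LYP-D3(BJ)/def2-SVP as the reference, B3LYP/6-31G(d)//B3LYP-D3(BJ)/def2-SVP gives a barrier, counted from the separated molecules, that is 6.4 kcal/mol higher, in electronic energy in the gas phase. Likewise, with B3LYP-D3(BJ)/def2-SVP as the reference, M06-2X/6-311+G(d,p)//B3LYP-D3(BJ)/def2-SVP gives a barrier, counted from the separated molecules, that is 3.1 kcal/mol higher, in electronic energy in the gas phase. In the same way, with B3LYP-D3(BJ)/def2-SVP as the reference, M06-2X/def2-TZVP//B3LYP-D3(BJ)/def2-SVP gives a barrier, counted from the separated molecules, that is 4.7 kcal/mol higher, in electronic energy in the gas phase.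

The continuum models come last. For the first of them, at B3LYP-D3(BJ)/def2-SVP, in electronic energy, a conductor-like polarizable continuum model of acetonitrile in place of the gas phase raises the barrier, counted from the separated molecules, by 2.1 kcal/mol. For the second, at B3LYP-D3(BJ)/def2-SVP, in electronic energy, the SMD (solvation model based on density) continuum model of acetonitrile in place of the gas phase moves the barrier, counted from the separated molecules, by 0.9 kcal/mol: the two values count as about the same. For the third, at B3LYP-D3(BJ)/def2-SVP, in electronic energy, the SMD (solvation model based on density) continuum model of toluene in place of the gas phase moves the barrier, counted from the separated molecules, by 0.6 kcal/mol: the two values count as about the same.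

Where does the step lead? The step has a reaction energy of -25.8 kcal/mol at ωB97M-V/def2-TZVP//B3LYP-D3(BJ)/def2-SVP in the gas phase, in electronic energy, between the minima at the two ends of the path. The path has a reaction energy of -20.1 kcal/mol at B3LYP-D3(BJ)/def2-SVP in the gas phase, in electronic energy, between the minima at the two ends of the path. The calculation finds a reaction energy of -30.9 kcal/mol at ωB97M-V/def2-TZVP//B3LYP-D3(BJ)/def2-SVP in the gas phase, in electronic energy, between the separate, relaxed molecules of the two sides. The blind forecast of -30.0 kcal/mol for the reaction energy in electronic energy between the separate, relaxed molecules of the two sides at ωB97M-V/def2-TZVP//B3LYP-D3(BJ)/def2-SVP in the gas phase came out 0.9 kcal/mol too high, which counts as a hit.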